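Let us put the step on the board: `C=C(C)/[CH:2]=[CH:9]\[CH:4]=[CH:3]/[CH2:1]C>>C=C(C)[CH2:2]/[CH:9]=[CH:4]\[CH:3]=[CH:1]\C`.

The forecaster reasoned that the two inner cis double bonds would let the chain curl and bring C1 and C2 within reach. We can read the rest off the drawing. C1 carries the methyl group, C2 bears the isopropenyl group, and H1 starts on C1 and ends on C2. So H1-C1 breaks and H1-C2 forms. Along the chain, C1-C3 and C4-C9 rise to double bonds, while C3-C4 and C9-C2 drop to single bonds.

As drawn, from left to right, this step is a [1,5]-sigmatropic hydrogen shift.

Let us stay with the forecaster for a while, before any number comes in. It argued that the curled shape would sit above the lowest minimum, and that part of the free energy cost would be conformational. The forecaster thought that the methyl group on C1 would help the hydrogen loosen, though only modestly. It reasoned that the penalty for curling and the entropy lost on folding would add to the barrier.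

Then comes the picture of the transition state. The forecaster pictured H1 roughly midway between C1 and C2, with both partial bonds stretched. It reasoned that the product would be the less conjugated side, with the isopropenyl group cut off behind a methylene at C2. The forming bond to C2 should then be slightly shorter than the breaking bond to C1. The forecaster concluded that the transition state would be central.

Now we turn to the calculation, and we fix our convention first: barriers are counted from the reactant at its lowest located minimum; unless something else is named they are given in free energy (low modes after Grimme, 1 M), in the gas phase, at ωB97M-V/def2-TZVP//B3LYP-D3(BJ)/def2-SVP.

How high is the climb? The calculation gives a barrier of 34.4 kcal/mol in free energy (low modes after Grimme, 1 M) above the reactant at its lowest located minimum at ωB97M-V/def2-TZVP//B3LYP-D3(BJ)/def2-SVP in the gas phase.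

The blind forecast of 36.0 kcal/mol for the barrier in free energy (low modes after Grimme, 1 M) above the reactant at its lowest located minimum at ωB97M-V/def2-TZVP//B3LYP-D3(BJ)/def2-SVP in the gas phase was 1.6 kcal/mol too high, which counts as a hit.

Across the step as drawn we have a reaction energy in free energy (low modes after Grimme, 1 M) between the separate, relaxed molecules of the two sides at ωB97M-V/def2-TZVP//B3LYP-D3(BJ)/def2-SVP in the gas phase that comes to -3.0 kcal/mol. What lies between the two ends? The path runs in one stage.

Next we follow the hydrogen itself. The breaking bond starts with H1-C1 at 1.10 Å at the reactant end of the path. In the optimised structure of the saddle region we then write down H1-C1 at 1.43 Å at the transition state. The forecast of 1.43 Å for H1-C1 was exactly right, which counts as a hit.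

On the receiving side the calculation has H1-C2 at 1.48 Å. The forecast of 1.40 Å for H1-C2 was 0.08 Å too short, which counts as a hit. We put the two distances next to each other on the board: H1-C2 at the transition state, 1.48 Å, is longer than H1-C1, 1.43 Å. At the other end of the path the new bond settles, and we note H1-C2 at 1.11 Å at the product end of the path.

Distances tell us where the atoms are, and we also want to know how the electrons are shared out. We need one more convention for that: the bond orders are of Wiberg's kind, in the IAO basis and the charges are IAO charges, at B3LYP-D3(BJ)/def2-SVP.

We begin with the atoms that trade the hydrogen. For C1 we compare a charge of -0.23 e on C1 at the reactant end of the path with a charge of -0.18 e on C1 at the transition state. For C2 we compare a charge of -0.15 e on C2 at the reactant end of the path with a charge of -0.21 e on C2 at the transition state. The traveller itself shows a charge of 0.13 e on H1 at the reactant end of the path and a charge of 0.13 e on H1 at the transition state.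

Now for the bonds at the same point of the path. Around the hydrogen we find a bond order of 0.47 for H1-C1 and a bond order of 0.43 for H1-C2. In the chain, the two bonds on their way to double bonds show a bond order of 1.38 for C1-C3 and a bond order of 1.50 for C4-C9. The two on their way to single bonds show a bond order of 1.42 for C3-C4 and a bond order of 1.32 for C9-C2.

How far has the hydrogen transfer come at this point? H1-C1 has covered 50% of the way to its product bond order, and H1-C2 has covered 46% of the way to its product bond order. The two forming and breaking bonds have made 48% of their change in bond order on average. The calculation also reports a synchronicity of 0.95 at the transition state. Along the path H1-C1 and H1-C2 change together, and H1-C1 and H1-C2 are about equally far along at the transition state.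

As to the look of this point on the path, the blind forecast that the transition state would be central holds: the transition state is central.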